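`N#C[C:1]1=[CH:6][CH:4]=[CH:8]C1.c1coc([CH:3]=[S:9])n1`

Let us begin with the ring of six atoms in which the bonds change, C1, C6, C4, C8, C3 and S9, in the step as drawn: `N#C[C:1]1=[CH:6][CH:4]=[CH:8]C1.c1coc([CH:3]=[S:9])n1>>N#C[C@@:1]12C[C@@H:8]([CH:4]=[CH:6]1)[C@H:3](c1ncco1)[S:9]2`. The step drawn here, read from left to right, is a hetero-Diels-Alder reaction of a diene with a thiocarbonyl compound. The calculation finds this ring in an exo transition state.

On the left, C1 carries the cyano group and a double bond to C6, C4 has a double bond to C8, and a methylene carbon joins C8 back to C1 in a five-membered ring. The partner holds C3 double-bonded to S9, with an oxazole ring on C3. Two bonds form, C8-C3 and C1-S9. C3-S9 drops to a single bond, C4-C6 rises to a double bond, and C8-C4 and C6-C1 each drop to a single bond. The product is bicyclic, with C1 and C8 as bridgeheads, joined by the methylene carbon, by C6 and C4, and by S9 and C3.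

How high is the climb to this saddle point? From which starting point do we count it? What happens to it when the method changes on the same geometries, and when a surrounding medium comes in?

From here on we work with the setting, unless another is named: electronic energy, ωB97M-V/def2-TZVP//B3LYP-D3(BJ)/def2-SVP, the gas phase, with a barrier measured from the separated molecules. The step has a barrier that comes to 7.1 kcal/mol above the separated molecules, in electronic energy at ωB97M-V/def2-TZVP//B3LYP-D3(BJ)/def2-SVP in the gas phase.

Now the starting point. The two molecules can stand apart, or they can stand together as the complex at the reactant end of the path. The same saddle point has a barrier that comes to 11.1 kcal/mol above the complex of the two partners, in electronic energy at ωB97M-V/def2-TZVP//B3LYP-D3(BJ)/def2-SVP in the gas phase. How far apart do the two zeros lie at the level of the geometries themselves? Counted from the complex of the two partners the barrier in electronic energy at B3LYP-D3(BJ)/def2-SVP in the gas phase is 6.7 kcal/mol higher than counted from the separated molecules. Keep basis-set superposition in mind: with a double-zeta basis, partners that sit close use each other's basis functions, so the complex and the saddle point both come out a few kcal/mol too low relative to the separated molecules.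

We leave the starting point there and turn to the method behind the energy. With the saddle point and the minima on both sides kept as optimised at B3LYP-D3(BJ)/def2-SVP, the barrier in electronic energy above the separated molecules in the gas phase comes to 3.2 kcal/mol at B3LYP-D3(BJ)/def2-SVP, 14.8 kcal/mol at B3LYP/6-31G(d), 3.7 kcal/mol at PBE0-D3(BJ)/def2-TZVP, 7.1 kcal/mol at ωB97X-D/def2-SVP and 7.1 kcal/mol at ωB97M-V/def2-TZVP. Now we take each one against the level of the geometries, going along the line. To begin with, from B3LYP-D3(BJ)/def2-SVP to B3LYP/6-31G(d)//B3LYP-D3(BJ)/def2-SVP the barrier, counted from the separated molecules, rises by 11.6 kcal/mol; both barriers are in electronic energy in the gas phase. Next along the line, from B3LYP-D3(BJ)/def2-SVP to PBE0-D3(BJ)/def2-TZVP//B3LYP-D3(BJ)/def2-SVP the barrier, counted from the separated molecules, moves by 0.5 kcal/mol: the two values count as about the same; both barriers are in electronic energy in the gas phase. And one step on, from B3LYP-D3(BJ)/def2-SVP to ωB97X-D/def2-SVP//B3LYP-D3(BJ)/def2-SVP the barrier, counted from the separated molecules, rises by 3.9 kcal/mol; both barriers are in electronic energy in the gas phase.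

Two solvents, each with two continuum models, come in at the end. We start with this: going from the gas phase to a conductor-like polarizable continuum model of acetonitrile at B3LYP-D3(BJ)/def2-SVP, in electronic energy, moves the barrier, counted from the separated molecules, by 0.5 kcal/mol: the two values count as about the same. With the other model of that solvent, going from the gas phase to the SMD (solvation model based on density) continuum model of acetonitrile at B3LYP-D3(BJ)/def2-SVP, in electronic energy, raises the barrier, counted from the separated molecules, by 1.1 kcal/mol. The second solvent comes next: going from the gas phase to a conductor-like polarizable continuum model of toluene at B3LYP-D3(BJ)/def2-SVP, in electronic energy, moves the barrier, counted from the separated molecules, by 0.4 kcal/mol: the two values count as about the same. With its other model, going from the gas phase to the SMD (solvation model based on density) continuum model of toluene at B3LYP-D3(BJ)/def2-SVP, in electronic energy, raises the barrier, counted from the separated molecules, by 1.7 kcal/mol.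

Where does the step lead? The step has a -23.7 kcal/mol reaction energy between the minima at the two ends of the path, in electronic energy at ωB97M-V/def2-TZVP//B3LYP-D3(BJ)/def2-SVP in the gas phase. The path shows a -14.5 kcal/mol reaction energy between the minima at the two ends of the path, in electronic energy at B3LYP-D3(BJ)/def2-SVP in the gas phase.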